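The forecaster could see the reaction as drawn, `CO[c:9]1[cH:7][cH:5][cH:8]c(=O)[o:6]1.CO[C:3]#[CH:2]>>CO[C@@:9]12[CH:7]=[CH:5][C@@H:8](C(=O)[O:6]1)[CH:2]=[C:3]2OC`. It could also see which bonds change, the level, the medium and what was asked, and it saw no number of the calculation.

As drawn, from left to right, this step is a Diels-Alder reaction of a 2-pyrone with an alkyne. Partner A is `CO[c:9]1[cH:7][cH:5][cH:8]c(=O)[o:6]1`, which bears C5, O6, C7, C8 and C9, and partner B is `[CH:2]#[C:3]OC`, which bears C2 and C3.

The drawing can be read directly. Partner A is a six-membered ring in which C9 carries a methoxy group and is bonded to the ring oxygen O6, while C8 stands next to the carbonyl carbon. In partner B, C3 carries a methoxy group and C2 is the terminal carbon. Two bonds form, C8-C2 and C9-C3, and the product is a bridged bicycle.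

The forecaster reasoned that the methoxy group on C3 pushed electron density to the far end of the triple bond, and it thought C2 the nucleophilic carbon. The forecaster mistook C8 for the relatively electron-poor end of the ring because it stood beside the carbonyl, but C8 is in fact the electron-rich end of the diene and C9 the electron-poor one. On that mistaken premise, the forecaster expected C8 and C2 to form the matched pair, and it expected that bond to be the more advanced one at the transition state. The forecaster expected C9-C3 to stay long and to lag because the polarity of that pair seemed mismatched. It reasoned that both bonds would still form in one concerted event, and it pictured them at clearly unequal lengths. For the barrier, the forecaster assumed that alkynes were sluggish partners. It reasoned that the ring would have to give up its stabilisation on the way to the transition state. It expected the binding in the prereactive complex to add to the climb, since the count would start from that complex. The forecaster concluded that one bond well formed and the other just beginning would place the transition state centrally between reactants and product.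

The orbitals of the two molecules come next. For partner A the calculation places the HOMO of partner A at -6.0 eV at B3LYP-D3(BJ)/def2-SVP beside the LUMO of partner A at -1.4 eV at B3LYP-D3(BJ)/def2-SVP. Partner B has the HOMO of partner B at -6.6 eV at B3LYP-D3(BJ)/def2-SVP and the LUMO of partner B at 1.3 eV at B3LYP-D3(BJ)/def2-SVP. Across the two molecules, the gap from the HOMO of partner B to the LUMO of partner A at B3LYP-D3(BJ)/def2-SVP, 5.2 eV, is smaller than the gap from the HOMO of partner A to the LUMO of partner B at B3LYP-D3(BJ)/def2-SVP, 7.4 eV.

Now the geometry of the saddle point. The optimised structure has a C8-C2 distance of 2.22 Å at the transition state. The forecast of 2.15 Å for C8-C2 is 0.07 Å shorter than the calculated value and counts as a hit. The second new bond comes in with a C9-C3 distance of 2.25 Å. The forecast of 2.55 Å for C9-C3 is 0.30 Å longer than the calculated value. Side by side, C8-C2 at the transition state, 2.22 Å, and C9-C3, 2.25 Å, are about the same. The two lengths are more nearly equal than the forecaster had pictured them. The closed bicycle has a C8-C2 distance of 1.53 Å at the product end of the path and a C9-C3 distance of 1.54 Å.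

The electronic structure of the saddle point comes next. The bond orders are of Wiberg's kind, in the IAO basis and the charges are IAO charges, at B3LYP-D3(BJ)/def2-SVP. The two new bonds appear with a bond order of 0.33 for C8-C2 at the transition state and a bond order of 0.28 for C9-C3. Inside the ring of partner A the calculation shows a bond order of 1.49 for C5-C7, a bond order of 1.36 for C8-C5 and a bond order of 1.27 for C7-C9. The ring bond to oxygen has a bond order of 1.06 for C9-O6, and the triple bond of partner B has a bond order of 2.33 for C2-C3. On the question of charge, partner A has given up 0.07 e of charge at the transition state, and partner B has taken up 0.07 e of charge at the transition state.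

How far have the two new bonds come? C8-C2 has made 34% of its change in bond order at the transition state, and C9-C3 has made 30% of its change in bond order. The two forming bonds have made 32% of their change in bond order on average. Along the path C8-C2 and C9-C3 change together, and C8-C2 and C9-C3 are about equally far along at the transition state. The path has a single stage. The blind forecast that the transition state would be central does not hold: this is an early transition state.

The energies remain. Energies are given in electronic energy with zero-point energy at PBE0-D3(BJ)/def2-SVP//B3LYP-D3(BJ)/def2-SVP in the gas phase, unless something else is named, and a barrier is counted from the complex of the two partners. The step ends with a reaction energy in electronic energy with zero-point energy between the minima at the two ends of the path at PBE0-D3(BJ)/def2-SVP//B3LYP-D3(BJ)/def2-SVP in the gas phase that comes to -39.8 kcal/mol. For the medium, going from the gas phase to the SMD (solvation model based on density) continuum model of acetonitrile at B3LYP-D3(BJ)/def2-SVP, in electronic energy, raises the barrier, counted from the separated molecules, by 1.1 kcal/mol. With the other solvent, going from the gas phase to the SMD (solvation model based on density) continuum model of toluene at B3LYP-D3(BJ)/def2-SVP, in electronic energy, moves the barrier, counted from the separated molecules, by 0.5 kcal/mol, which counts as about the same. On the geometries optimised at B3LYP-D3(BJ)/def2-SVP, the saddle point's and those of the minima on both sides, the barrier in electronic energy with zero-point energy above the complex of the two partners in the gas phase comes to 26.4 kcal/mol at B3LYP-D3(BJ)/def2-SVP, 28.1 kcal/mol at B3LYP/6-31G(d), 30.6 kcal/mol at ωB97X-D/6-311+G(d,p), 31.1 kcal/mol at ωB97X-D/def2-TZVP and 23.4 kcal/mol at PBE0-D3(BJ)/def2-SVP. The blind forecast of 22.0 kcal/mol for the barrier in electronic energy with zero-point energy above the complex of the two partners at PBE0-D3(BJ)/def2-SVP//B3LYP-D3(BJ)/def2-SVP in the gas phase lies 1.4 kcal/mol under the calculated value and counts as a hit.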